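Two bonds have to be made or broken in `C[S@:5](=[O:3])[CH2:6]/[CH:2]=[CH:7]/c1ccco1>>C[S:5][O:3][C@H:7](c1ccco1)[CH:2]=[CH2:6]`: C7-O3 forms and C6-S5 breaks. As drawn, from left to right, this step is a [2,3]-sigmatropic rearrangement of an allylic sulfoxide or selenoxide (the Mislow-Evans type). The reactant, `C[S@:5](=[O:3])[CH2:6]/[CH:2]=[CH:7]/c1ccco1`, is a neutral sulfoxide, and its sulfur S5 is drawn as a stereocentre. S5 bears a methyl group, the oxygen O3 and the methylene carbon C6. C6 is joined to C2, and C2 is joined to C7 by a trans double bond. C2 carries one hydrogen. C7 carries one hydrogen and a furan ring, attached through the ring carbon next to the ring oxygen. The atoms O3, S5, C6, C2 and C7 thus make up an open chain with O3 at one end and C7 at the other. C7-O3 joins these two ends, and C6-S5 is the link that is lost. Three further bonds change in the same step: S5-O3 drops to a single bond, C2-C6 rises to a double bond, and C7-C2 drops to a single bond. At the saddle point the reacting atoms form a ring of five atoms. The furan ring and the methyl group stand outside that ring, and their bonds stay as drawn. The product, `[CH2:6]=[CH:2][C@H:7]([O:3][S:5]C)c1ccco1`, is an isomer of the reactant and a sulfenate ester. S5 now bears only the methyl group and O3, and it is no longer a stereocentre. C7 is the new stereocentre, bearing O3, one hydrogen, the furan ring and a vinyl group that ends in C6. The geometries come from B3LYP-D3(BJ)/def2-SVP; the barriers, electronic energies in the gas phase, count from the reactant at its lowest located minimum. -0.9 kcal/mol: by so much this step's barrier moves from B3LYP/def2-SVP, 13.5 kcal/mol, to B3LYP-D3(BJ)/def2-SVP, 12.6 kcal/mol. The class's own record, 63 steps computed alike: a median move of -0.8 kcal/mol, eight of ten from -1.4 kcal/mol to 0.0 kcal/mol: this step lies inside that span. The barrier at B3LYP/def2-SVP with the class's median added came within 0.8 kcal/mol of the barrier at B3LYP-D3(BJ)/def2-SVP in eight of ten or more of these steps: allow for as much on a next step of the class. For this step the sum is 12.7 kcal/mol and the barrier at B3LYP-D3(BJ)/def2-SVP 12.6 kcal/mol: 0.1 kcal/mol apart, within the allowance; with nothing added the two barriers lie 0.9 kcal/mol apart; this step is itself among the 63 steps counted. With the geometries unchanged, a better level, ωB97M-V/def2-TZVP, gives this step a barrier of 25.8 kcal/mol.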